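Exam question: for the step `COC[N:1]=[N+:4]=[N-:7].CCC(=O)/[CH:3]=[CH:9]/C>>CCC(=O)[C@H:3]1[N:1](COC)[N:4]=[N:7][C@@H:9]1C`, where along the path does the transition state lie, how high is the barrier, and what is the reaction energy?

Answer: start from the groups on the reacting atoms. The azide `COC[N:1]=[N+:4]=[N-:7]` has three nitrogens in a row: N1 carries the methoxymethyl group, N4 in the middle bears the formal positive charge, and N7 at the end bears the formal negative charge. The alkene `C/[CH:9]=[CH:3]/C(=O)CC` has its double bond between C3 and C9. C3 carries the carbonyl group, whose other side holds an ethyl group, and C9 carries a methyl group; each of these two carbons also has one hydrogen.

In the drawn product N1 is bonded to C3 and N7 is bonded to C9, so two new bonds form, N1-C3 and N7-C9. The product as drawn therefore holds a ring of five atoms, made of the three nitrogens and the two carbons. Both formal charges are gone from the drawing. N1-N4 drops to a single bond, and C3-C9 drops to a single bond. The methoxymethyl group stands on N1 in the ring, the carbonyl group on C3 and the methyl group on C9.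

As drawn, from left to right, this step is a 1,3-dipolar cycloaddition of an azide to an alkene.

Two conventions come next. For the energies, unless something else is named, barriers are counted from the complex of the two partners and given in electronic energy, in the gas phase, at B3LYP-D3(BJ)/def2-SVP. For the bonds, by bond order is meant the Wiberg bond order in the IAO basis, by charge the IAO charge.

The transition state is s-trans: the carbonyl group on C3 has its oxygen on the side of its bond to C3 away from the double bond C3-C9. Attention now goes to N1-C3 and N7-C9. Where does the transition state lie?

The transition state comes at 47% of the stretch of the path in which the bonds change. For N1-C3 and N7-C9, the point at 47% of the stretch of the path in which the bonds change has an electronic energy at B3LYP-D3(BJ)/def2-SVP in the gas phase of 18.7 kcal/mol above the complex of the two partners, with 2.13 Å for N1-C3 (bond order 0.31), 2.08 Å for N7-C9 (0.40).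

How high is the barrier? The calculation finds a barrier of 18.7 kcal/mol at B3LYP-D3(BJ)/def2-SVP in the gas phase, in electronic energy, above the complex of the two partners, alongside a barrier of 22.7 kcal/mol at ωB97M-V/def2-TZVP//B3LYP-D3(BJ)/def2-SVP in the gas phase, in electronic energy, above the complex of the two partners.

Is this transition state early or late? Early or late is judged here by the bond orders: on average the two forming bonds have come 36% of their way at the transition state (early under 40%, late over 60%), which makes it early; the place on the way, in per cent of the stretch, is a second measure. The path has a single stage.

What do N1-C3 and N7-C9 look like on the other side of the transition state? The point at 97% of the stretch of the path in which the bonds change has an electronic energy at B3LYP-D3(BJ)/def2-SVP in the gas phase of 8.4 kcal/mol below the complex of the two partners, with 1.61 Å for N1-C3 (bond order 0.86), 1.55 Å for N7-C9 (0.93).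

From the point at 97% of that stretch the energy has 8.7 kcal/mol yet to fall to the minimum at the product end of the path. The step has a -17.1 kcal/mol reaction energy at B3LYP-D3(BJ)/def2-SVP in the gas phase, in electronic energy, between the minima at the two ends of the path.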